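I start with what is drawn. The reaction of one member is `COC(=O)[C:2](C)=[N+:9]=[N-:8].COC(=O)C[C:1]#[CH:3]>>COC(=O)C[C:1]1=[CH:3][N:8]=[N:9][C@:2]1(C)C(=O)OC`. C2 is the diazo carbon, and it carries a methyl group and an ester group. N8 is the terminal nitrogen of the diazo unit. C3 is the alkyne end that keeps its hydrogen. C1 is the inner alkyne carbon, and here it carries a methylene group with an ester group behind it. The other member is `COC(=O)[C:2](C)=[N+:9]=[N-:8].c1cc([C:1]#[CH:3])ccn1>>COC(=O)[C@:2]1(C)[N:9]=[N:8][CH:3]=[C:1]1c1ccncc1`. The diazo partner is unchanged, and C1 now carries a 4-pyridyl group. That is the one change, and it sits directly on C1, an atom that gains a bond. I count two new bonds: C2-C1 forms and N8-C3 forms. A ring of five atoms closes.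

What would a reader of the structures say? The forecaster reasoned that the saturated carbon on C1 would only weakly perturb the triple bond. It reasoned that the 4-pyridyl ring would conjugate with the triple bond and make the distortion cost less. It argued that the electron-poor ring would pull density from the alkyne and improve the match at N8-C3. The forecaster expected the 4-pyridyl member to have the lower barrier by a clear margin.

The level is ωB97M-V/def2-TZVP//B3LYP-D3(BJ)/def2-SVP in the gas phase, the energies are given in electronic energy and a barrier is counted from the separated molecules, unless something else is named. The blind forecast that the 4-pyridyl member would have the lower barrier does not hold: the barrier in electronic energy above the separated molecules at ωB97M-V/def2-TZVP//B3LYP-D3(BJ)/def2-SVP in the gas phase for the 4-pyridyl member, 17.0 kcal/mol, is higher than that for the (methoxycarbonyl)methyl member, 15.1 kcal/mol. On the size of the gap, the blind forecast of 2.5 kcal/mol for the gap by which the 4-pyridyl member would lie below the other, both barriers taken in electronic energy above the separated molecules at ωB97M-V/def2-TZVP//B3LYP-D3(BJ)/def2-SVP in the gas phase, came out 4.4 kcal/mol too large. Going from the ester-bearing chain to the ring on C1, the barrier in electronic energy above the separated molecules at ωB97M-V/def2-TZVP//B3LYP-D3(BJ)/def2-SVP in the gas phase of the 4-pyridyl member lies 1.9 kcal/mol above that of the (methoxycarbonyl)methyl member. One more pair of barriers belongs here. The barrier in electronic energy above the separated molecules at B3LYP-D3(BJ)/def2-SVP in the gas phase for the 4-pyridyl member, 12.4 kcal/mol, is higher than that for the (methoxycarbonyl)methyl member, 9.9 kcal/mol.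

Now I look at the transition states. Bond orders are Wiberg bond orders in the IAO basis, at B3LYP-D3(BJ)/def2-SVP. I go to C2-C1 next, the bond at the changed atom. C2-C1 at the transition state of the 4-pyridyl member, 2.35 Å, is longer than that bond at the transition state of the (methoxycarbonyl)methyl member, 2.30 Å. The other new bond is N8-C3, at the terminal end of the alkyne. N8-C3 at the transition state of the 4-pyridyl member, 2.09 Å, is shorter than that bond at the transition state of the (methoxycarbonyl)methyl member, 2.17 Å. How far has each bond come? The two members are about the same in the share of its change in bond order that C2-C1 has made and the share of its change in bond order that N8-C3 has made, all at the transition state. I check the pair of bonds within the (methoxycarbonyl)methyl member: N8-C3 and C2-C1 are about equally far along at the transition state of the (methoxycarbonyl)methyl member. Where on the path do the two saddle points sit? The transition state is early in both members. Where does the step end? The reaction energy in electronic energy between the separate, relaxed molecules of the two sides at ωB97M-V/def2-TZVP//B3LYP-D3(BJ)/def2-SVP in the gas phase for the (methoxycarbonyl)methyl member, -52.1 kcal/mol, is lower than that for the 4-pyridyl member, -50.0 kcal/mol.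

Does the N8-C3 distance go along with the barrier here?

In this pair the lower barrier in electronic energy above the separated molecules at ωB97M-V/def2-TZVP//B3LYP-D3(BJ)/def2-SVP in the gas phase goes with the longer N8-C3 distance at the transition state.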